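`C=C[C:2]#[N+:6][O-:8].C[C:5](c1ncco1)=[O:1]>>C=C[C:2]1=[N:6][O:8][C@@:5](C)(c2ncco2)[O:1]1`

`FC(F)(F)[C:2]#[N+:6][O-:8].C[C:5](c1ncco1)=[O:1]>>C[C@:5]1(c2ncco2)[O:8][N:6]=[C:2](C(F)(F)F)[O:1]1`

Taken from left to right as drawn, the one reaction is a 1,3-dipolar cycloaddition of a nitrile oxide to a carbonyl group and so is the other.

The two structures differ in one group on C2: the vinyl member carries a vinyl group there, the trifluoromethyl member a trifluoromethyl group. The left-hand side of each reaction holds two separate molecules. One is the nitrile oxide, in which C2 is triply bonded to N6, N6 carries a formal positive charge and the terminal atom O8 a formal negative charge. The other is a ketone whose carbonyl carbon C5 is double-bonded to O1 and bears a methyl group and an oxazole ring, attached through the ring carbon that lies between the ring nitrogen and the ring oxygen. The right-hand side of each reaction holds one neutral molecule, with a new five-membered ring made up of C2, N6, O8, C5 and O1. Two bonds form: C2-O1 and O8-C5. C2-N6 drops to a double bond, and O1-C5 drops to a single bond. No bond between two labelled atoms is gone, and the formal charges on N6 and O8 have disappeared. On both sides the changed group is attached directly to an atom whose bonds change. On the right-hand side it stands on the ring as a substituent outside it.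

A difference of 1.0 kcal/mol or less is too close to call; above that, the lower reaction energy is the more negative or less positive one; both reaction energies are defined alike: the difference between the separate, relaxed molecules of the two sides, with the left-hand side subtracted; the structures of reactants and products were optimised once, in the gas phase, and both media use them; neither the kind of energy nor the level changes: each number is an electronic reaction energy at B3LYP-D3(BJ)/def2-SVP. In the gas phase the vinyl member shows a reaction energy of -29.9 kcal/mol, the trifluoromethyl member one of -30.5 kcal/mol: a difference of 0.6 kcal/mol, too close to call. Taken in a conductor-like polarizable continuum model of acetonitrile, the reaction energy is -27.1 kcal/mol in the vinyl member's case and -28.2 kcal/mol in the trifluoromethyl member's; the difference comes to 1.1 kcal/mol, and the lower value belongs to the trifluoromethyl member. Subtracting the vinyl member's reaction energy from the trifluoromethyl member's gives the energy of a formal exchange: the trifluoromethyl member's reaction forwards, the vinyl member's backwards. On going from the gas phase to the conductor-like model of acetonitrile the reaction energy of the vinyl member shifts by +2.8 kcal/mol, the one of the trifluoromethyl member by +2.3 kcal/mol; the difference was -0.6 kcal/mol and becomes -1.1 kcal/mol: a change of 0.5 kcal/mol. The count for this class covers 42 pairs built from 42 reactions: by size, reaction energies shift by 2.7 kcal/mol in the median and differences change by 0.4 kcal/mol; eight in ten differences change by no more than 0.7 kcal/mol; ranking is possible in the gas phase for 40 pairs: in the conductor-like model of acetonitrile the ranking comes out the same in 37, opposite in none, too close to call in 3; this pair was itself counted. In the case of one more pair from this class, the difference in the gas phase serves as the estimate in the conductor-like model of acetonitrile, to within 0.7 kcal/mol eight times out of ten; of the 40 ranked pairs the ranking survives in 37; for a single reaction energy the median shift is 2.7 kcal/mol, two times the difference's 0.4 kcal/mol or more; the accuracy of the continuum model is not what these counts test. For this pair the rule is off by 0.5 kcal/mol, a miss within the 0.7 kcal/mol that covers eight pairs in ten; the call is too close in the gas phase; in the conductor-like model of acetonitrile the lower reaction energy belongs to the trifluoromethyl member.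

How often such an estimate holds was counted on some computed cases of the class; for further cases it may hold less often.

On the same geometries the more reliable ωB97M-V/def2-TZVP gives gas-phase reaction energies of -38.4 kcal/mol for the vinyl member and -39.5 kcal/mol for the trifluoromethyl member.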